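Let us stand at the reactant end, with every bond still as drawn. On the left of the board we have `C[C-:2]=[N+:7]=[C:1](C)C`. Its central nitrogen N7 carries the formal positive charge. N7 is drawn with a double bond on each side. One goes to C2, which bears a methyl group and the formal negative charge. The other goes to C1, which bears two methyl groups. On the right we have `N[CH:9]=O`, formamide, in which C9 holds the amino group, the carbonyl oxygen and the hydrogen H9.

Now the product, `C/[CH:2]=[N:7]/[C:1](C)(C)[C:9](N)=O`. We read off what has to happen. H9 ends up on C2, so C2-H9 forms. The carbamoyl carbon ends up on C1, so C1-C9 forms. The hydrogen leaves its carbon, so C9-H9 breaks. In the drawing C1-N7 drops to a single bond, while N7 keeps its double bond to C2. The two termini of the three-atom unit each take one part of the formyl group.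

That leaves us with questions for the path. Is there any stop between the two ends? Where does the transition state lie? How high is it? And at the top, how does the hydrogen stand between C9 and C2?

Two conventions go in the corner of the board. For the electronic bookkeeping, the charges are IAO charges and the bond orders are of Wiberg's kind, in the IAO basis. For the energies, the level is B3LYP-D3(BJ)/def2-SVP in the gas phase and the energies are given in electronic energy, unless something else is named; a barrier is counted from the complex of the two partners.

On the matter of a stop along the way, the path has a single stage. We walk along it and look at H9 between its two carbons, and at the gap between C1 and C9. 50% into the stretch of the path in which the bonds change, the electronic energy at B3LYP-D3(BJ)/def2-SVP in the gas phase stands at 27.6 kcal/mol above the complex of the two partners; C2-H9 is 1.53 Å long (bond order 0.32), C1-C9 is 2.30 Å long (0.26), C9-H9 is 1.27 Å long (0.60).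

The top is close by: the transition state comes at 52% of the stretch of the path in which the bonds change. As for the hydrogen there, at the transition state, C2-H9 and C9-H9 are about equally far along. For the place of the saddle point in terms of the bonds, judged by how far the bond changes have come, the transition state is early.

How high is the climb? The path's own answer is a 27.7 kcal/mol barrier in electronic energy above the complex of the two partners at B3LYP-D3(BJ)/def2-SVP in the gas phase. A single-point energy on the same geometries yields a 29.5 kcal/mol barrier in electronic energy above the complex of the two partners at ωB97M-V/def2-TZVP//B3LYP-D3(BJ)/def2-SVP in the gas phase.

Each of the three bonds also has its own midpoint on the path. For the hydrogen's new bond, C2-H9 reaches half of its change at 54% of the stretch of the path in which the bonds change. For its old bond, C9-H9 reaches half of its change at 54% of that stretch. For the bond between the two carbons, C1-C9 reaches half of its change at 60% of that stretch.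

What remains is the product end. There we look at the C1 to C9 distance and at where H9 now sits. 96% into the stretch of the path in which the bonds change, the electronic energy at B3LYP-D3(BJ)/def2-SVP in the gas phase stands at 19.5 kcal/mol below the complex of the two partners; C2-H9 is 1.11 Å long (bond order 0.90), C1-C9 is 1.85 Å long (0.78), C9-H9 is 2.15 Å long (0.02).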